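Which bonds change in the step `FC(F)(F)/[C:7]([CH+][CH:8]=[CH2:4])=[CH:3]\C(F)(F)F>>FC(F)(F)[C:7]1=C[CH+:8][CH2:4][C@H:3]1C(F)(F)F`, and what barrier belongs to it?

Two trifluoromethyl groups sit on the reacting chain, one on C7 and one on C3. C3 also carries one hydrogen, C7 carries none, and the two atoms are joined by a drawn double bond. At the other end of the chain, C4 is a methylene end with two hydrogens and C8 bears one hydrogen. The step drawn here, read from left to right, is a 4 pi electrocyclic ring closure of a pentadienyl cation.

The cation `[CH2:4]=[CH:8][CH+]/[C:7](=[CH:3]/C(F)(F)F)C(F)(F)F` is an open chain of five carbons: C4, then C8, then an unlabelled methine carbon, then C7, then C3. The formal positive charge is drawn on that unlabelled carbon. It stands between the two carbon-carbon double bonds of the chain, C4-C8 on one side and C7-C3 on the other. C4 and C3 are the two chain ends, and they share no bond in the reactant.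

The ring closure joins these two ends: the C4-C3 bond forms. In the same step, C4-C8 drops to a single bond and C7-C3 drops to a single bond. No bond is marked as breaking.

The product `FC(F)(F)[C:7]1=C[CH+:8][CH2:4][C@H:3]1C(F)(F)F` holds a new five-membered carbon ring. In it, C4 is a ring methylene and C3 is a stereocentre bearing its hydrogen and its trifluoromethyl group. C7 keeps its trifluoromethyl group and now has a double bond to the unlabelled carbon, and the formal positive charge is drawn on C8.

The geometries come from B3LYP-D3(BJ)/def2-SVP; the barriers, electronic energies in the gas phase, count from the reactant at its lowest located minimum. +0.8 kcal/mol: by so much this step's barrier moves from B3LYP-D3(BJ)/def2-SVP, 9.9 kcal/mol, to B3LYP-D3(BJ)/def2-TZVP, 10.7 kcal/mol. The class's own record, 188 steps computed alike: a median move of 0.0 kcal/mol, eight of ten from -0.8 kcal/mol to +0.4 kcal/mol: this step lies over the upper end of that span. A small median move, 0.0 kcal/mol: what counts on a next step of this class computed alike is the allowance, 0.8 kcal/mol around the barrier at B3LYP-D3(BJ)/def2-SVP with the median added: it held in eight of ten or more of these steps. On this step itself 9.9 kcal/mol with the median added gives 9.9 kcal/mol, 0.8 kcal/mol from the 10.7 kcal/mol at B3LYP-D3(BJ)/def2-TZVP: within that allowance; that allowance is the span's longer side: a step can lie beyond the nearer end of the span and within the allowance; without the median added the miss is 0.8 kcal/mol; this step is one of the 188 steps counted.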